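The forecaster could see the drawn structures, the bonds that change, the level and the medium, and it could see no number of the calculation. The step it had to judge is `C[Se@:2](=[O:9])[C:8](C)(CC1OCCO1)[CH3:3]>>C[Se:2][OH:9].C[C:8](CC1OCCO1)=[CH2:3]`.

As drawn, from left to right, this step is a selenoxide syn elimination.

Read the left side outward from selenium. Se2 carries a methyl group, the oxygen O9 and the carbon C8, and O9 is drawn with a double bond to Se2. C8 has no hydrogen of its own: it bears Se2, the methyl carbon C3, a second methyl group and a methylene group that leads to a ring. That ring has five atoms, two of them oxygen, and none of its bonds changes. H3 is bonded to C3. Three bonds are drawn to change: H3-O9 forms, while H3-C3 and C8-Se2 break. Se2-O9 drops to a single bond, and C3-C8 rises to a double bond, which leaves a methylene end on the alkene at the right. Se2 keeps its methyl group and its oxygen, and that oxygen now carries H3.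

The forecaster pictured one cyclic shift of atoms, with O9 taking H3 from C3 as C8-Se2 opened. It reasoned that a tertiary C8 would take up some positive charge and let selenium leave readily. The forecaster expected a step that would run readily, with the new double bond and the new oxygen-hydrogen bond paying for part of the climb. C8-Se2 should stretch well past its normal length at the transition state, and H3-C3 should stretch as well. The forecaster judged that bonds partly broken on both fronts would make the transition state central.

Now the computed path. Its saddle point has a single imaginary frequency of 946i cm-1.

The bond to selenium runs from C8-Se2 at 2.07 Å at the reactant end of the path to C8-Se2 at 2.58 Å at the transition state. The forecast of 2.48 Å for C8-Se2 is 0.10 Å shorter than the calculated value and counts as a hit.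

On the carbon side of the moving hydrogen, the path runs from H3-C3 at 1.10 Å at the reactant end of the path to H3-C3 at 1.30 Å at the transition state. The forecast of 1.36 Å for H3-C3 is 0.06 Å longer than the calculated value and counts as a hit.

On the oxygen side the optimised structure has H3-O9 at 1.31 Å, and the path finishes with H3-O9 at 0.98 Å at the product end of the path.

What moves across the saddle point? H3-O9 makes up 54% of the stretching of the three forming and breaking bonds in the imaginary mode, while H3-C3 makes up 45% of the stretching of the three forming and breaking bonds in the imaginary mode. The third share belongs to the bond to selenium. C8-Se2 makes up 0% of the stretching of the three forming and breaking bonds in the imaginary mode.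

How far have the bonds come? By bond order is meant the Wiberg bond order in the IAO basis, by charge the IAO charge, at B3LYP-D3(BJ)/def2-SVP. Around the hydrogen, the structure has H3-O9 with a bond order of 0.38 at the transition state and H3-C3 with a bond order of 0.52. Around the carbon that gives up selenium, it has C8-Se2 with a bond order of 0.39 and C3-C8 with a bond order of 1.32. Set against both ends of the path, H3-O9 stands at 45% of its change in bond order, H3-C3 stands at 46% of its change in bond order, and C8-Se2 stands at 50% of its change in bond order. The three forming and breaking bonds have made 47% of their change in bond order on average, with a synchronicity of 0.97 at the transition state. The blind forecast that the transition state would be central holds: this is a central transition state. The path runs in one stage, and along the path H3-C3 and H3-O9 change together.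

The charges on the two atoms of the selenium-oxygen unit come next. On selenium the charge runs from 1.06 e on Se2 at the reactant end of the path to 0.68 e on Se2 at the transition state. On oxygen it runs from -0.89 e on O9 at the reactant end of the path to -0.73 e on O9 at the transition state.

That leaves the energy of the step. What follows is electronic energy at ωB97M-V/def2-TZVP on geometries from B3LYP-D3(BJ)/def2-SVP in the gas phase, with each barrier counted from the reactant at its lowest located minimum, wherever nothing else is named. For the two sides of the equation the calculation has a 3.5 kcal/mol reaction energy at ωB97M-V/def2-TZVP//B3LYP-D3(BJ)/def2-SVP in the gas phase, in electronic energy, between the separate, relaxed molecules of the two sides.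

The climb comes next. The barrier in electronic energy above the reactant at its lowest located minimum in the gas phase, always with the saddle point and the minima on both sides as optimised at B3LYP-D3(BJ)/def2-SVP, comes to 17.1 kcal/mol at B3LYP-D3(BJ)/def2-SVP, 18.9 kcal/mol at PBE0-D3(BJ)/def2-SVP, 22.8 kcal/mol at ωB97X-D/def2-SVP, 25.9 kcal/mol at ωB97X-D/def2-TZVP and 25.9 kcal/mol at ωB97M-V/def2-TZVP. The blind forecast of 21.0 kcal/mol for the barrier in electronic energy above the reactant at its lowest located minimum at ωB97M-V/def2-TZVP//B3LYP-D3(BJ)/def2-SVP in the gas phase lies 4.9 kcal/mol under the calculated value.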